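`Clc1cccc([C:4]#[N+:2][O-:5])c1.C[C:9]#[CH:8]>>C[c:9]1[o:5][n:2][c:4](-c2cccc(Cl)c2)[cH:8]1`

`Clc1cccc([C:4]#[N+:2][O-:5])c1.CO[C:9]#[CH:8]>>CO[c:9]1[o:5][n:2][c:4](-c2cccc(Cl)c2)[cH:8]1`

One class holds both reactions shown: taken from left to right as drawn, either one is a 1,3-dipolar cycloaddition of a nitrile oxide to an alkyne.

The methyl member carries a methyl group on C9 of the alkyne, and the methoxy member carries a methoxy group there, bonded to C9 through its oxygen atom; that is the single change between the two reactions. On the left-hand side of each stand two separate molecules: the nitrile oxide, with the chain C4, N2, O5 attached at C4 to a chlorophenyl ring, a positive formal charge on N2 and a negative one on O5, and the alkyne, with its triple bond C8-C9 and a hydrogen on C8. On the right-hand side stands one molecule, with a five-membered ring of O5, N2, C4, C8 and C9. Two bonds are present there that the left-hand side lacks: C4-C8 forms and O5-C9 forms, and these close the ring. The triple bonds C4-N2 and C8-C9 are gone, and those atom pairs appear as ring bonds; the two formal charges are gone as well. The changed group sits directly on C9, an atom whose bonds change, on both sides of each reaction: on the left-hand side at the alkyne end that bears no hydrogen, on the right-hand side on the ring carbon bonded to O5 and C8.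

Which member has the lower, that is the more negative, reaction energy is said only for differences above 1.0 kcal/mol; what is compared throughout is the electronic reaction energy in the gas phase; both reaction energies are defined alike: the difference between the separate, relaxed molecules of the two sides, with the left-hand side subtracted; the structures of reactants and products were optimised once, at B3LYP-D3(BJ)/def2-SVP, and both levels use them.

The reaction energies at B3LYP-D3(BJ)/def2-SVP are -82.4 kcal/mol (the methyl member) and -91.1 kcal/mol (the methoxy member): the methoxy member is lower in reaction energy by 8.7 kcal/mol.

The methyl member's reaction energy at B3LYP-D3(BJ)/def2-TZVP amounts to -76.6 kcal/mol, the methoxy member's to -85.2 kcal/mol; the methoxy member's reaction energy is the lower of the two, by 8.6 kcal/mol.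

On paper, the methoxy member's reaction forwards and the methyl member's backwards add up to an exchange, whose energy is the methoxy member's reaction energy less the methyl member's.

The methyl member's reaction energy shifts by +5.8 kcal/mol between B3LYP-D3(BJ)/def2-SVP and B3LYP-D3(BJ)/def2-TZVP; the methoxy member's shifts by +5.9 kcal/mol; with its sign, the difference is -8.7 kcal/mol before and -8.6 kcal/mol after the change, 0.1 kcal/mol apart.

The count for this class covers 245 pairs built from 172 reactions: one reaction energy shifts by 6.1 kcal/mol and a pair's difference by 0.4 kcal/mol (median sizes); in eight pairs out of ten the difference changes by 0.9 kcal/mol at most; a lower member is named at B3LYP-D3(BJ)/def2-SVP in 156 pairs; at B3LYP-D3(BJ)/def2-TZVP that member stays lower in 144, gives way in none, and the call is too close in 12; this pair was itself counted for the class.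

In the case of one more pair from this class, take the difference at B3LYP-D3(BJ)/def2-TZVP to be its value at B3LYP-D3(BJ)/def2-SVP: within 0.9 kcal/mol of that value eight times out of ten; the ranking is kept in 144 of 156 ranked pairs; one reaction energy alone shifts by 6.1 kcal/mol in the median, at least double the 0.4 kcal/mol of a difference; whether either level is right in itself, these counts do not say.

This pair: a change of 0.1 kcal/mol in the difference, within the 0.9 kcal/mol that covers eight pairs in ten; and the methoxy member keeps the lower reaction energy from B3LYP-D3(BJ)/def2-SVP to B3LYP-D3(BJ)/def2-TZVP.

How often such an estimate holds was counted on some computed cases of the class; for further cases it may hold less often.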